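The drawn structures come before any claim: `O[C@@H]1[C@H]2O[C@H]2C[C@H](O)[C@@H]1[OH:2].Cn1cc[n+:5]([C:1](C)=O)c1.C[C:9](=O)[O-:3]>>C[C:1](=O)[O:2][C@@H]1[C@H](O)[C@H]2O[C@H]2C[C@@H]1O.C[C:9](=O)[OH:3].Cn1cc[n:5]c1`. The step is an acyl transfer from an acyl imidazolium ion to an alcohol, with a carboxylate taking the proton.

What can be read off with no calculation at all? The substrate is a six-membered carbon ring with three hydroxyl groups and an epoxide. One of those hydroxyl groups is O2-H2. In the acetyl methylimidazolium, the acetyl carbon C1 is bonded to the ring nitrogen N5, and that ring bears the positive charge. The acetate bears the negative charge on O3. The products carry no formal charge. O2-C1 forms, H2-O3 forms, C1-N5 breaks and O2-H2 breaks.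

Which questions have to be settled beyond that? Three: how high the barrier is, how long C1-N5 is at the transition state, and how long O2-H2 is there.

What could be said with nothing but the drawing? The forecaster had the drawings, the bonds that change, the method and the questions, but no number. The forecaster pictured a tight ion pair in the gas phase. It expected some of that electrostatic attraction to be given up as charge moves. It reasoned that the acetate should stay near the cation and that the hydroxyl proton should be drawn towards a strong base. The forecaster judged the acyl imidazolium a very reactive acyl donor with a weak carbon-nitrogen bond. It inferred a figure for the barrier from these points. The forecaster reasoned that acetate should be much less basic than an alkoxide, and that H2 should be shared, closer to O2 or near the midpoint. It expected the acetate to pull the proton a little past a normal hydroxyl bond. It expected C1-N5 to be clearly stretched, with C1 pyramidalising and the good leaving group starting to depart.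

Now the calculation has to speak. Behind the energies and geometries stands OrbMol v2, which is a neural network potential. The potential stands in for ωB97M-V/def2-TZVPD. Every electronic energy carries a correction from a small network taught on related steps at the potential's target DFT level. Barriers are counted from the minimum on the reactant side, in gas-phase electronic energy; at the start of the path the molecules form one complex.

How high is the step? It faces a barrier of 11.7 kcal/mol, and the blind guess of 11.0 kcal/mol for the barrier was 0.7 kcal/mol too low. And what separates the two sides in energy? Here the step shows a -15.5 kcal/mol reaction energy, between the path's two minima, where the products stay together as one complex. The start is one located arrangement of the partners, in one conformer, which need not be the lowest.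

A yardstick for bonding has to be fixed before the bonds are examined one at a time. The bond orders are of Wiberg's kind, from GFN2-xTB.

What does the contact between O2 and C1 look like? Computed geometry has O2-C1 at 1.83 Å at the saddle beside an O2-C1 length of 1.35 Å at the product end. And the proton's contact with O3? The optimised structures have an H2-O3 length of 1.20 Å in the transition state beside H2-O3 at 0.98 Å at the path's end. How much bonding do those two contacts carry? The forming side shows an O2-C1 bond order of 0.42 in the transition structure and an H2-O3 bond order of 0.44. What happens inside the acetate itself? Its link to O3 has a C9-O3 bond order of 1.30. And what is left of the bonds that break? The breaking side shows a C1-N5 bond order of 0.83 and an O2-H2 bond order of 0.39.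

Now the bond to the ring nitrogen. Geometry gives C1-N5 at 1.45 Å at the reactant end and C1-N5 measuring 1.51 Å in the transition structure. The guess of 1.70 Å for C1-N5 was 0.19 Å too long.

One length remains to be asked about, that of the hydroxyl bond. The calculation shows O2-H2 measuring 0.99 Å at the path's reactant end and O2-H2 measuring 1.21 Å at the saddle. The forecast of 1.15 Å for O2-H2 was 0.06 Å too short. The electronic energies hold no zero-point energy, and a hydrogen moves in this step. A hydrogen bond that is not drawn joins a hydroxyl hydrogen that stays on its atom to a carbonyl oxygen at all three points. The path ends with the imidazole off the carbon, and a shallow adduct in between cannot be ruled out at the reference level.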